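`C/[N+:6]([CH2-:5])=[CH:3]\C#N.CC(C)(C)[CH:9]=[CH2:7]>>CC(C)(C)[C@H:9]1[CH2:5][N:6](C)[C@H:3](C#N)[CH2:7]1`

`C/[N+:6]([CH2-:5])=[CH:3]\C#N.C[CH:9]=[CH2:7]>>C[N:6]1[CH2:5][C@@H:9](C)[CH2:7][C@@H:3]1C#N`

Taken from left to right as drawn, the one reaction is a 1,3-dipolar cycloaddition of an azomethine ylide to an alkene and so is the other.

The single change between the two structures is the group on C9: tert-butyl in the tert-butyl member, methyl in the methyl member. Two molecules stand on the left-hand side of each reaction. One is the ylide, common to both members: N6 carries a methyl group and a formal positive charge, C5 is a methylene end with a formal negative charge, and C3 carries the cyano group and is doubly bonded to N6. The other is an alkene with its double bond between C7 and C9, C7 being the methylene end. One molecule stands on the right-hand side, a pyrrolidine without formal charges, whose five-membered ring consists of N6, C3, C7, C9 and C5. The new bonds are C3-C7 and C5-C9. C7-C9 drops to a single bond, and the carbon-nitrogen double bond of the ylide is a single bond on the right-hand side. The changed group sits directly on C9, an atom whose bonds change: on the left-hand side on an alkene carbon, on the right-hand side on the ring carbon between C5 and C7.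

Reaction energies are ranked with their signs, the more negative being the lower, and not ranked at 1.0 kcal/mol or less apart; the four reaction energies are computed at B3LYP-D3(BJ)/def2-SVP for the gas phase; a reaction energy is, for both members, the difference between the separate, relaxed molecules of the two sides, left-hand side subtracted from right-hand side; reactants and products keep the structures optimised at B3LYP-D3(BJ)/def2-SVP, where their harmonic frequencies are computed as well; the zero-point-corrected energy of a molecule is its electronic energy together with what its harmonic vibrations hold at absolute zero. Taken in electronic energy, the reaction energy is -57.7 kcal/mol in the tert-butyl member's case and -56.7 kcal/mol in the methyl member's; with a difference of 1.0 kcal/mol no lower member is named. In the zero-point-corrected energy, -52.4 kcal/mol is computed as the reaction energy of the tert-butyl member, -51.3 kcal/mol as that of the methyl member; the difference comes to 1.1 kcal/mol, and the lower value belongs to the tert-butyl member. On paper, the methyl member's reaction forwards and the tert-butyl member's backwards add up to an exchange, whose energy is the methyl member's reaction energy less the tert-butyl member's. On going from electronic energy to the zero-point-corrected energy the reaction energy of the tert-butyl member shifts by +5.3 kcal/mol, the one of the methyl member by +5.4 kcal/mol; that takes the difference from +1.0 kcal/mol to +1.1 kcal/mol: a change of 0.1 kcal/mol. For 381 pairs from 354 reactions of the class, a pair's difference changes by a median of 0.3 kcal/mol, against 5.2 kcal/mol for a reaction energy alone, both as sizes; in eight pairs out of ten the change is 0.6 kcal/mol or less; a lower member is named in electronic energy in 298 pairs; in the zero-point-corrected energy that member stays lower in 289, gives way in none, and the call is too close in 9; this pair was itself counted. In the case of one more pair from this class, carry the difference in electronic energy over unchanged; eight times out of ten the difference in the zero-point-corrected energy lies within 0.6 kcal/mol of that; of the 298 ranked pairs the ranking survives in 289; the 0.3 kcal/mol of a difference compares with 5.2 kcal/mol for a reaction energy on its own: at least double; agreement between the two settings is counted; the accuracy of the harmonic treatment is a separate matter. The rule, applied to this pair, misses by 0.1 kcal/mol, within the 0.6 kcal/mol allowed; the call is too close in electronic energy; in the zero-point-corrected energy the lower reaction energy belongs to the tert-butyl member.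

How often such an estimate holds was counted on some computed cases of the class; for further cases it may hold less often.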